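Notes to self, starting at the reactant end of the path, where every bond is still as drawn. The reactant is `C=[C:9](N=[C:8]=[NH:2])[C:7](C)=O`, the product `C=[C:9]1N=[C:8]1[NH:2][C:7](C)=O`. Reading the reactant: C9 is the substituted carbon of a terminal alkene. It carries two groups. One is the acetyl group, attached through its carbonyl carbon C7. The other is a carbodiimide chain, attached through a nitrogen that has no label; that nitrogen is double-bonded to C8, and C8 is double-bonded to the terminal nitrogen N2, which bears a hydrogen.

Reading the product: C9, the unlabelled nitrogen and C8 now make a three-membered ring, with the methylene group still on C9 outside the ring. N2 hangs off C8 and carries the acetyl group, so an amide has appeared. The bookkeeping from the drawings is this. C9-C8 forms and closes the small ring. C7-N2 forms and gives the amide. C7-C9 breaks and releases the acetyl carbon from the alkene carbon. N2-C8 drops to a single bond. The acetyl group moves from C9 to N2, and the reacting atoms C9, C8, N2 and C7 form a ring of four atoms at the transition state.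

Questions to carry along the path. Does the acetyl carbon let go of C9 and take hold of N2 in one motion, or is there a stretch in which it belongs to neither? Where does the ring closure stand relative to the amide bond? Where on the path is the top, and how high is it?

Two conventions for everything below: the charges are IAO charges and the bond orders are of Wiberg's kind, in the IAO basis. Also, energies are given in electronic energy at B3LYP-D3(BJ)/def2-SVP in the gas phase, unless something else is named, and a barrier is counted from the minimum at the reactant end of the path.

The place to look on the way up is the pair of bonds at C9, the old one to C7 and the new one to C8, with the distance from C7 to N2 kept in view beside them. In the calculation, 24% into the stretch of the path in which the bonds change, the electronic energy at B3LYP-D3(BJ)/def2-SVP in the gas phase stands at 82.1 kcal/mol above the minimum at the reactant end of the path; C9-C8 is 1.62 Å long (bond order 0.50), C7-N2 is 2.44 Å long (0.06), C7-C9 is 1.94 Å long (0.52).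

Now the sequence. Along the path C7-C9 and C9-C8 change together. For the amide bond, along the path C7-C9 changes before C7-N2.

Next, the top of the path. The transition state comes at 38% of the stretch of the path in which the bonds change. By the bond changes, judged by how far the bond changes have come, the transition state is central.

Past the top, the thing to watch is the acetyl carbon C7: what remains of its link to C9, and what it has with N2. The small ring is worth a check at the same place. The computed path shows that 51% into the stretch of the path in which the bonds change, the electronic energy at B3LYP-D3(BJ)/def2-SVP in the gas phase stands at 83.4 kcal/mol above the minimum at the reactant end of the path; C9-C8 is 1.42 Å long (bond order 0.96), C7-N2 is 2.10 Å long (0.37), C7-C9 is 2.42 Å long (0.08).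

What is left is the height of the climb. The path's own level yields a barrier in electronic energy above the minimum at the reactant end of the path at B3LYP-D3(BJ)/def2-SVP in the gas phase that comes to 89.2 kcal/mol. A single-point energy on the same geometries returns a barrier in electronic energy above the minimum at the reactant end of the path at ωB97M-V/def2-TZVP//B3LYP-D3(BJ)/def2-SVP in the gas phase that comes to 86.0 kcal/mol.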